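`Fc1c(F)c(F)c(-c2ccc[n:3]c2)c(F)c1F.[CH2:2]1[O:6][O:1]1`

Study notes, reading the drawing first. N3 is the ring nitrogen of a pyridine, and its two ring neighbours each carry only hydrogen. The carbon next but one to N3 carries a phenyl ring with five fluorines on it. The other partner is a three-membered ring of one carbon and two oxygens. O6 and O1 are bonded to each other, each is bonded to C2, and C2 carries two hydrogens.

As drawn: `Fc1c(F)c(F)c(-c2ccc[n:3]c2)c(F)c1F.[CH2:2]1[O:6][O:1]1>>Fc1c(F)c(F)c(-c2ccc[n+:3]([O-:6])c2)c(F)c1F.[CH2:2]=[O:1]`

The step drawn here, read from left to right, is an oxidation of a pyridine at nitrogen to its N-oxide by a dioxirane.

Reading off both sides, N3-O6 forms, O6-O1 breaks and O6-C2 breaks. O1-C2 rises to a double bond. So O6 moves from the small ring onto N3, which ends with a formal positive charge, and O6 ends with a formal negative one.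

The forecaster reasoned that the lone pair on N3 would attack O6 and displace O1. It thought the fluorinated ring would make that lone pair less available. The forecaster assumed that the parent dioxirane would be a very eager oxidant with a weak oxygen-oxygen bond. It concluded that these two influences should balance in the barrier. The forecaster pictured N3-O6 forming in concert with the loss of O6-O1, with O6 still on C2. The O6-C2 bond would then break past the transition state, so N3-O6 should change earlier than O6-C2. That picture should give one transition state with two stages along the path. The forecaster judged that a weakened nucleophile facing a strong oxidant should put the transition state in the centre.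

Now to the calculation. For the numbers below, energies are given in electronic energy at B3LYP-D3(BJ)/def2-SVP in the gas phase and a barrier is counted from the complex of the two partners, unless something else is named. Bond orders are Wiberg bond orders in the IAO basis.

Where does the transition state lie? The transition state lies at 45% of the stretch of the path in which the bonds change. N3-O6, O6-O1 and O6-C2 meet at O6, the atom to watch there: 45% into the stretch of the path in which the bonds change, the electronic energy at B3LYP-D3(BJ)/def2-SVP in the gas phase stands at 17.9 kcal/mol above the complex of the two partners; N3-O6 is 1.76 Å long (bond order 0.52), O6-O1 is 1.95 Å long (0.43), O6-C2 is 1.46 Å long (0.82).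

How high is the barrier? The calculation gives a 26.6 kcal/mol barrier in electronic energy above the complex of the two partners at ωB97M-V/def2-TZVP//B3LYP-D3(BJ)/def2-SVP in the gas phase. The path's own figure is a 17.9 kcal/mol barrier in electronic energy above the complex of the two partners at B3LYP-D3(BJ)/def2-SVP in the gas phase. The blind forecast of 13.0 kcal/mol for the barrier in electronic energy above the complex of the two partners at B3LYP-D3(BJ)/def2-SVP in the gas phase turned out 4.9 kcal/mol too low. As to where the saddle point sits, the blind forecast that the transition state would be central does not hold: early or late is judged here by the bond orders: on average the three forming and breaking bonds have come 38% of their way at the transition state (early under 40%, late over 60%), which makes it early; the place on the way, in per cent of the stretch, is a second measure.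

Do the bonds change together or one after the other? Along the path O6-O1 changes before O6-C2. O6-O1 is half changed at 40% of the stretch of the path in which the bonds change, while O6-C2 is half changed at 68% of that stretch. N3-O6 is half changed at 51% of that stretch. Concerning N3-O6 and O6-C2, the blind forecast that N3-O6 would change before O6-C2 along the path has the numbers leaning in its favour: they put N3-O6 ahead, though not by enough on every measure for a firm call. The forecast that the path would run in two stages does not hold: the path has a single stage.

Next stop, with O6-C2 as the bond to watch: 97% into the stretch of the path in which the bonds change, the electronic energy at B3LYP-D3(BJ)/def2-SVP in the gas phase stands at 21.1 kcal/mol below the complex of the two partners; N3-O6 is 1.27 Å long (bond order 1.23), O6-O1 is 2.46 Å long (0.06), O6-C2 is 1.98 Å long (0.19). The path goes on beyond the point at 97% of that stretch: the energy there is still 14.5 kcal/mol above the minimum at the product end of the path. The step has a reaction energy of -35.6 kcal/mol in electronic energy between the minima at the two ends of the path at B3LYP-D3(BJ)/def2-SVP in the gas phase.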